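Start with the groups at the reacting atoms, as drawn: `C[C:7]#[N+:3][CH2-:9].CCS[CH:6]=[CH2:5]>>CCS[C@@H:6]1[CH2:9][N:3]=[C:7](C)[CH2:5]1`. The step drawn here, read from left to right, is a 1,3-dipolar cycloaddition of a nitrile ylide to an alkene.

What do you have on the left? The ylide carries a methyl group on C7, N3 bears the formal positive charge, and C9 is a methylene end with the formal negative charge. Its partner is ethyl vinyl sulfide: sulfur, with its ethyl group, stands on C6, which has one hydrogen, and C5 is the terminal methylene of the double bond. And on the right? You find one neutral molecule with a five-membered ring that holds one nitrogen. Which bonds are new? C7-C5 forms, and C9-C6 forms. Which are gone? None outright, but C5-C6 drops to a single bond. In the product, N3 is doubly bonded to C7, where the ylide has a triple bond. C6 bears the ethylthio group and is a stereocentre as drawn.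

Both levels are run on one set of geometries, from B3LYP-D3(BJ)/def2-SVP; a reaction energy is the difference between the separate, relaxed molecules of the two sides; all energies are electronic energies in the gas phase. This step's reaction energy reads -63.4 kcal/mol at B3LYP/def2-SVP and -71.5 kcal/mol at B3LYP-D3(BJ)/def2-SVP; that is a shift of -8.1 kcal/mol. Within the class, over 262 counted steps, the median shift is -7.4 kcal/mol and eight of ten fall between -9.0 kcal/mol and -6.1 kcal/mol; this step, one of those counted, lies inside that span. For a further step of this class, take 7.4 kcal/mol off the value at B3LYP/def2-SVP, and the result estimates that step's reaction energy at B3LYP-D3(BJ)/def2-SVP, usually to within 1.6 kcal/mol, as far as that span reaches from the median; such a margin covers the move from one level to the other and says nothing of the error left at the second. On this step: -63.4 kcal/mol less 7.4 kcal/mol gives -70.8 kcal/mol, against -71.5 kcal/mol at B3LYP-D3(BJ)/def2-SVP, 0.7 kcal/mol away, inside the margin.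

How often such an estimate holds was counted on some computed cases of the class; for further cases it may hold less often.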